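Which bonds change in the reaction `C[N:2]=[N+:9]=[N-:5].Fc1cccc(C[C:1]#[CH:3])c1>>C[n:2]1[n:9][n:5][c:1](Cc2cccc(F)c2)[cH:3]1`, what sits at the reacting atoms, and what barrier does the calculation give for this step?

The bonds to be made are N2-C3 and N5-C1, and the bonds N2-N9, N9-N5 and C3-C1, drawn as multiple bonds on the left, stand as ring bonds on the right. The step drawn here, read from left to right, is a 1,3-dipolar cycloaddition of an azide to an alkyne. The azide `C[N:2]=[N+:9]=[N-:5]` is a chain of three nitrogens: N2 carries the methyl group, N9 in the middle carries the formal positive charge, and N5 at the end carries the formal negative charge. The alkyne `[CH:3]#[C:1]Cc1cccc(F)c1` has a terminal triple bond: C3 is the end carbon and bears a hydrogen, and C1 bears a methylene group that links it to a benzene ring. That ring has a fluorine atom meta to the methylene group. The product `C[n:2]1[cH:3][c:1](Cc2cccc(F)c2)[n:5][n:9]1` holds a new five-membered ring, closed through the two new bonds, with the methyl group on N2, the hydrogen on C3, the methylene group on C1, and N9 and N5 as bare ring nitrogens.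

Barriers from the complex of the two partners, in electronic energy, in the gas phase, on geometries optimised at B3LYP-D3(BJ)/def2-SVP. This step's barrier reads 18.8 kcal/mol at B3LYP-D3(BJ)/def2-SVP and 21.2 kcal/mol at B3LYP-D3(BJ)/def2-TZVP, a move by +2.4 kcal/mol. Among the 93 steps of its class computed alike the median move is +1.9 kcal/mol; between +1.3 kcal/mol and +2.4 kcal/mol lie eight of ten: this step lies at the upper edge of that span. On a next step computed alike the B3LYP-D3(BJ)/def2-SVP barrier and the class's median together estimate the barrier that B3LYP-D3(BJ)/def2-TZVP would give, allowance 0.6 kcal/mol: among the steps counted the allowance covered eight of ten or more. With no median added, this step's two barriers, 18.8 kcal/mol and 21.2 kcal/mol, are 2.4 kcal/mol apart; the sum comes to 20.7 kcal/mol with the median, 0.5 kcal/mol away: within the allowance. The 93 steps counted do not include this step.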